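Notes to self on the nitrile oxide plus alkyne case. What the forecaster had to go on: the drawn structures, the list of bonds that change, the level and the medium. What it did not have: any energy, any length, any bond order. The whole reaction is `CC(=O)[C:5]#[N+:8][O-:3].CO[C:6]#[C:9]C>>CO[c:6]1[o:3][n:8][c:5](C(C)=O)[c:9]1C`. For naming, partner A is `CC(=O)[C:5]#[N+:8][O-:3]`, which bears O3, C5 and N8, and partner B is `C[C:9]#[C:6]OC`, which bears C6 and C9. Reading the drawing: C5 carries the acetyl group and is joined to N8, which is joined to O3. On the other molecule C6 carries the methoxy group and C9 a methyl group. C5-C9 forms and O3-C6 forms, so a ring closes; the product ring as drawn has five members, with the methoxy group next to the ring oxygen.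

Now the forecast, compressed. The forecaster reasoned that the acetyl group would leave C5 short of electrons. It reasoned that the methoxy group would push electron density onto C9. The forecaster concluded that C5 and C9 should be the complementary pair, so that C5-C9 should be the shorter contact at the saddle point. O3-C6 was expected to trail and to stay longer, though the forecaster pictured both bonds as developing. On the barrier, the forecaster argued that the acetyl group would bring the orbital energies of one molecule down and that the methoxy group would push those of the other up. It reasoned that the narrowed gap should give a barrier below that of a pair with neither group, and it expected a small penalty from the methyl group on C9. On position, the forecaster thought that forming the isoxazole should release much energy, so that the forming bonds should still be long at the saddle point.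

Over to the calculation, geometry before energy. The saddle point is a ring of five reacting atoms, and the optimised structure has C5-C9 measuring 2.05 Å at the transition state. On that carbon-carbon distance: the forecast of 2.20 Å for C5-C9 came out 0.15 Å too long, which counts as a hit. The other contact to check is the one from oxygen, and the same structure shows O3-C6 measuring 3.38 Å. The forecast of 2.45 Å for O3-C6 came out 0.93 Å too short. For scale, the closed ring ends with C5-C9 measuring 1.43 Å at the product end of the path and O3-C6 measuring 1.35 Å.

How far along are the bonds? A convention to fix beforehand: bond orders are Wiberg bond orders in the IAO basis and charges are IAO charges, at B3LYP-D3(BJ)/def2-SVP. Then C5-C9 has made 27% of its change in bond order at the transition state, and O3-C6 has made 7% of its change in bond order. The vibration at the saddle point is a single imaginary frequency of 341i cm-1, and of the stretching of the two forming bonds in the imaginary mode, C5-C9 makes up 92%. About the shape of the whole path, the path runs in two stages through a single transition state, with no minimum between them. For both bonds at once, the two forming bonds have made 17% of their change in bond order on average at the transition state. Regarding where the saddle point sits along the path, the blind forecast that the transition state would be early holds: the transition state is early.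

Orbitals and charge flow, for my own reference. In the frontier orbitals, the gap from the HOMO of partner B to the LUMO of partner A at B3LYP-D3(BJ)/def2-SVP, 3.9 eV, is smaller than the gap from the HOMO of partner A to the LUMO of partner B at B3LYP-D3(BJ)/def2-SVP, 9.1 eV. At the saddle point partner B has given up 0.23 e of charge at the transition state. On single atoms, C6 goes from 0.10 e on C6 at the reactant end of the path to 0.19 e on C6 at the transition state.

Finally the energies. The convention for everything below: the level is ωB97M-V/def2-TZVP//B3LYP-D3(BJ)/def2-SVP in the gas phase and the energies are given in electronic energy, unless something else is named; a barrier is counted from the complex of the two partners. Ring closure comes with a reaction energy of -90.1 kcal/mol in electronic energy between the minima at the two ends of the path at ωB97M-V/def2-TZVP//B3LYP-D3(BJ)/def2-SVP in the gas phase. The climb to the saddle point is a barrier in electronic energy above the complex of the two partners at ωB97M-V/def2-TZVP//B3LYP-D3(BJ)/def2-SVP in the gas phase that comes to 18.7 kcal/mol. As for that height, the blind forecast of 11.0 kcal/mol for the barrier in electronic energy above the complex of the two partners at ωB97M-V/def2-TZVP//B3LYP-D3(BJ)/def2-SVP in the gas phase came out 7.7 kcal/mol too low.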